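At the reactant end of the path lies a six-membered ring of four carbons and two nitrogens, `F[C:2]1=[CH:8][CH2:6][N:9]=[N:7][C@H:3]1c1ccccc1`. Going round it, C3 carries the phenyl group and one hydrogen and is bonded to N7. N7 is doubly bonded to N9, and N9 is bonded to the methylene carbon C6. C6 is bonded to C8, C8 is doubly bonded to C2, which carries the fluorine, and C2 is bonded back to C3.

What does the step do to this ring? As drawn, the reaction is `F[C:2]1=[CH:8][CH2:6][N:9]=[N:7][C@H:3]1c1ccccc1>>F/[C:2]([CH:8]=[CH2:6])=[CH:3]/c1ccccc1.[N:9]#[N:7]`

As drawn, from left to right, this step is a retro-Diels-Alder loss of dinitrogen from a 3,6-dihydropyridazine to a diene.

The drawing can be read bond by bond. C6-N9 breaks and C3-N7 breaks, and with both gone the ring is open. The two nitrogens leave as `[N:9]#[N:7]`, a molecule of its own, and the drawn double bond N7-N9 rises to a triple bond. Among the carbons, C6-C8 rises to a double bond, C2-C3 rises to a double bond and C8-C2 drops to a single bond. The four carbons then stand in the chain C6, C8, C2, C3 of the diene `[CH2:6]=[CH:8]/[C:2](F)=[CH:3]\c1ccccc1`, with the fluorine on C2 and the phenyl group on C3. Each of the six ring bonds is among these changes. What the drawing leaves open is the way from one side to the other.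

For the energies to come, barriers are counted from the minimum at the reactant end of the path; unless something else is named they are given in electronic energy, in the gas phase, at B3LYP-D3(BJ)/def2-SVP. For the bonds, by bond order is meant the Wiberg bond order in the IAO basis, by charge the IAO charge.

The bonds to look at are the two that tie the nitrogen pair to carbon, C6-N9 and C3-N7. How long are they, and what bond order do they carry, close to the reactant end? At 1% of the stretch of the path in which the bonds change the electronic energy at B3LYP-D3(BJ)/def2-SVP in the gas phase is 2.6 kcal/mol above the minimum at the reactant end of the path, with C6-N9 at 1.52 Å (bond order 0.93), C3-N7 at 1.60 Å (0.84).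

Does the way across pass through an intermediate, with a second transition state to cross? The path runs in one stage.

Where on this path does the transition state lie? The transition state comes at 31% of the stretch of the path in which the bonds change. And how does it stand in terms of the bonds? Judged by how far the bond changes have come, the transition state is early.

How high is it? The calculation finds a barrier in electronic energy above the minimum at the reactant end of the path at B3LYP-D3(BJ)/def2-SVP in the gas phase that comes to 8.2 kcal/mol and a barrier in electronic energy above the minimum at the reactant end of the path at ωB97M-V/def2-TZVP//B3LYP-D3(BJ)/def2-SVP in the gas phase that comes to 12.9 kcal/mol.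

On the product side of the transition state, the same two links to the nitrogen pair are the ones to look at. What lengths and bond orders do C6-N9 and C3-N7 have there? At 50% of the stretch of the path in which the bonds change the electronic energy at B3LYP-D3(BJ)/def2-SVP in the gas phase is 3.3 kcal/mol above the minimum at the reactant end of the path, with C6-N9 at 1.91 Å (bond order 0.39), C3-N7 at 2.16 Å (0.27). At 50% of that stretch the path is not yet at its end: the energy there lies 37.9 kcal/mol above the minimum at the product end of the path. The calculation gives a -34.6 kcal/mol reaction energy in electronic energy between the minima at the two ends of the path at B3LYP-D3(BJ)/def2-SVP in the gas phase.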